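`FC(F)(F)O[C:3]1=[CH:2][C@@H:1]2O[C@H:6]1[CH:5]=[CH:4]2`

A trifluoromethoxy group sits on C3, bound through its oxygen to that alkene carbon, and its alkene partner C2 carries one hydrogen, in this step: `FC(F)(F)O[C:3]1=[CH:2][C@@H:1]2O[C@H:6]1[CH:5]=[CH:4]2>>FC(F)(F)O[c:3]1[cH:2][cH:1]o[cH:6]1.[CH:4]#[CH:5]`. As drawn, from left to right, this step is a retro-Diels-Alder loss of an alkyne from a 7-oxanorbornadiene to a furan.

The reactant `FC(F)(F)O[C:3]1=[CH:2][C@H:1]2[CH:4]=[CH:5][C@@H:6]1O2` is a bicycle with six ring carbons, C1 to C6, and one oxygen that bridges C1 and C6. Each of these two bridgehead carbons carries one hydrogen. Three links run between them: the oxygen, the alkene of C2 and C3, and the alkene of C4 and C5. The trifluoromethoxy group is the one substituent on the skeleton; its three fluorines all stand on a single carbon, and its oxygen joins that carbon to C3. C3 is bonded directly to the bridgehead C6, and C2 to the bridgehead C1. C4 and C5 each carry one hydrogen and no other group.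

Two bonds break, C1-C4 and C6-C5, both drawn as single bonds, and each joins a bridgehead to the unsubstituted alkene. No bond forms between atoms that were apart. C5-C4 rises to a triple bond, and these two carbons leave as acetylene, `C#C`. In the other fragment, C1-C2 rises to a double bond, C3-C6 rises to a double bond, and C2-C3 drops to a single bond. New in `FC(F)(F)O[c:3]1[cH:2][cH:1]o[cH:6]1` is the five-membered furan ring, in which the former bridging oxygen is the ring oxygen, and the trifluoromethoxy group stays on C3.

On geometries from B3LYP-D3(BJ)/def2-SVP throughout: electronic energies in the gas phase, with barriers from the reactant at its lowest located minimum. Between M06-2X/def2-TZVP and ωB97M-V/def2-TZVP this step's barrier moves by +3.5 kcal/mol: from 39.4 kcal/mol to 42.9 kcal/mol. The class's own record, 153 steps computed alike: a median move of +3.8 kcal/mol, eight of ten from +3.4 kcal/mol to +4.3 kcal/mol: this step lies inside that span. What to allow for on a next step of this class computed alike: 0.5 kcal/mol around the barrier at M06-2X/def2-TZVP with the class's median added, as in eight of ten or more of these steps. This step's own sum, 43.2 kcal/mol, misses its barrier at ωB97M-V/def2-TZVP by 0.3 kcal/mol: within the allowance.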